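Question: what does "the barrier" of the rearrangement `FC(F)(F)[C@@H:1]([O:9][CH:8]=[CH2:5])[CH:3]=[CH2:4]>>FC(F)(F)/[CH:1]=[CH:3]\[CH2:4][CH2:5][CH:8]=[O:9]` mean, and how does its value depend on what is counted?

C1 carries the trifluoromethyl group, the ether oxygen O9 and the vinyl group that begins at C3. O9 in turn bears a second vinyl group made of C8 and C5. In the step C5-C4 forms and O9-C1 breaks. C8-O9 rises to a double bond and so does C1-C3, while C5-C8 drops to a single bond and C3-C4 drops to a single bond as well. The reacting atoms form a ring of six atoms, in the boat shape.

The forecaster reasoned that the boat shape should cost overlap compared with a chair. It reasoned that C1 would take on some positive character as its bond to oxygen opens, and that the trifluoromethyl group on C1 should make this costlier. For the reaction energy the forecaster expected the gain of a carbonyl group to release energy, and it thought that a cis alkene bearing the trifluoromethyl group would temper that gain.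

For every energy that comes now, the level is M06-2X/def2-TZVP//B3LYP-D3(BJ)/def2-SVP in the gas phase and the energies are given in electronic energy, unless something else is named; a barrier is counted from the reactant at its lowest located minimum. The calculation gives a barrier of 38.4 kcal/mol. On the height, the forecast of 35.0 kcal/mol for the barrier came out 3.4 kcal/mol too low. On the energy of the reaction, the blind forecast of -16.0 kcal/mol for the reaction energy between the separate, relaxed molecules of the two sides at M06-2X/def2-TZVP came out 1.7 kcal/mol too high, which counts as a hit.

Zero-point energy is the vibrational energy that a molecule keeps even at absolute zero. At this level, going from electronic energy to electronic energy with zero-point energy moves the barrier by 0.9 kcal/mol, which counts as about the same. Enthalpy adds the thermal energy of motion at the chosen temperature. At this level, going from electronic energy to enthalpy lowers the barrier by 1.5 kcal/mol. Free energy adds the entropy term, here with every vibration treated as a harmonic oscillator. At this level, going from electronic energy to free energy (harmonic, 1 atm) moves the barrier by 0.7 kcal/mol, which counts as about the same.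

The second choice is the starting point. This level also gives a barrier of 35.2 kcal/mol in electronic energy above the minimum at the reactant end of the path at M06-2X/def2-TZVP//B3LYP-D3(BJ)/def2-SVP in the gas phase.

The third choice is the level of theory, applied to one unchanged geometry. Across the levels, the same saddle point gives a barrier in electronic energy above the reactant at its lowest located minimum of 30.0 kcal/mol at B3LYP-D3(BJ)/def2-SVP, 29.8 kcal/mol at B3LYP-D3(BJ)/def2-TZVP, 37.4 kcal/mol at ωB97X-D/def2-SVP and 38.4 kcal/mol at M06-2X/def2-TZVP.

One refinement of the free energy remains. In the treatment of low modes after Grimme, the entropy of each vibration is a blend of a harmonic oscillator's and a free rotor's, and the softer the vibration, the more of the rotor goes into it; the standard state can also be set to a concentration. With both, the calculation gives a barrier of 38.4 kcal/mol in free energy (low modes after Grimme, 1 M) above the reactant at its lowest located minimum at M06-2X/def2-TZVP//B3LYP-D3(BJ)/def2-SVP in the gas phase.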